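`c1cncc([N+:5](=[CH2:10])[CH-:1]/[CH:4]=[CH:3]\[CH3:2])c1>>c1cncc([N:5]([CH3:10])/[CH:1]=[CH:4]\[CH:3]=[CH2:2])c1`

`c1coc([N+:5](=[CH2:10])[CH-:1]/[CH:4]=[CH:3]\[CH3:2])c1>>c1coc([N:5]([CH3:10])/[CH:1]=[CH:4]\[CH:3]=[CH2:2])c1`

Each of the two reactions drawn here, read from left to right, is a [1,6] shift of hydrogen from a methyl group, cis to the dipole on the far carbon of the vinyl group, to the methylene end of a vinyl azomethine ylide, giving an N-methyl-1-aminodiene.

The single change between the two structures is the aromatic ring on N5: a 3-pyridyl group in the 3-pyridyl member and a 2-furyl group in the 2-furyl member. The 3-pyridyl ring has six atoms, and one ring carbon separates its nitrogen from the carbon bonded to N5. The 2-furyl ring has five atoms, and its oxygen is bonded directly to the carbon bonded to N5. The rest of each reactant is drawn alike. N5 bears a formal positive charge and a double bond to the methylene carbon C10. Its third neighbour is C1, which bears a formal negative charge. From C1 the chain runs through C4, then across the double bond to C3, and ends at the methyl carbon C2. In both members the C10-H2 bond forms and the C2-H2 bond breaks. C2-C3 rises to a double bond, and so does C4-C1. C3-C4 drops to a single bond, and so does N5-C10. The ring thus stands on N5, next to C10, the carbon that receives H2. Each product is an amine in which N5 carries the ring, the methyl group ending in C10, and the diene running from C1 to C2.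

The two barriers have the same kind of zero: the reactant at its lowest located minimum; electronic energy and the gas phase apply to every barrier here; which barrier is the lower is said only for gaps over 1.0 kcal/mol; the geometries come from B3LYP-D3(BJ)/def2-SVP for both levels. The 3-pyridyl member's barrier stands at 5.2 kcal/mol and the 2-furyl member's at 3.4 kcal/mol at B3LYP-D3(BJ)/def2-SVP: the 2-furyl member has the lower barrier, by 1.8 kcal/mol. At ωB97M-V/def2-TZVP, the 3-pyridyl member has a barrier of 7.5 kcal/mol and the 2-furyl member one of 5.3 kcal/mol: the two lie 2.2 kcal/mol apart, and the 2-furyl member has the lower barrier. The barriers move by +2.3 kcal/mol for the 3-pyridyl member and by +1.9 kcal/mol for the 2-furyl member between B3LYP-D3(BJ)/def2-SVP and ωB97M-V/def2-TZVP: the gap (the 2-furyl member's barrier less the 3-pyridyl member's) goes from -1.8 kcal/mol to -2.2 kcal/mol and so moves by 0.4 kcal/mol. For the 41 pairs counted in this class, which 49 reactions make up, 2.2 kcal/mol is the median size of a barrier's move and 0.3 kcal/mol that of a gap's; eight of ten gaps move by 0.4 kcal/mol or less; 23 of the pairs have a gap that is called at B3LYP-D3(BJ)/def2-SVP: at ωB97M-V/def2-TZVP the order is kept in 21 of these, turned round in none and too close to call in 2; this pair is one of those counted. Where a further pair of the class comes in, what the gap is at B3LYP-D3(BJ)/def2-SVP serves as the estimate at ωB97M-V/def2-TZVP, and eight of ten stay within 0.4 kcal/mol of that; a single barrier is another matter: its median move, 2.2 kcal/mol, is at least twice the gap's, 0.3 kcal/mol; how true either level is lies outside these numbers. Worked on this pair: a move of 0.4 kcal/mol, within the allowance of 0.4 kcal/mol; the 2-furyl member has the lower barrier at B3LYP-D3(BJ)/def2-SVP and at ωB97M-V/def2-TZVP alike: the order holds.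

How often such an estimate holds was counted on some computed cases of the class; for further cases it may hold less often.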